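`C[C:9]#[N+:4][O-:8].COB(OC)[C:6]#[CH:5]>>COB(OC)[c:6]1[c:9](C)[n:4][o:8][cH:5]1`

`FC(F)(F)[C:9]#[N+:4][O-:8].COB(OC)[C:6]#[CH:5]>>COB(OC)[c:6]1[c:9](C(F)(F)F)[n:4][o:8][cH:5]1`

The pair shown is made of two reactions of a single class: each time, from left to right as drawn, a 1,3-dipolar cycloaddition of a nitrile oxide to an alkyne.

Both reactions start from the same alkyne: a terminal triple bond C6-C5, with a hydrogen on C5 and, on C6, a boron atom carrying two methoxy groups. The other partner on the left-hand side is in each case a nitrile oxide, the chain C9, N4, O8, with C9 triple-bonded to N4, a formal plus charge on N4 and a formal minus charge on O8. On the right-hand side of each reaction stands one molecule, a five-membered ring of C6, C9, N4, O8 and C5, and the formal charges are gone. Two bonds form in both reactions, C9-C6 and O8-C5, and these close the ring. No bond is gone outright: C9-N4 and C6-C5, triple on the left-hand side, stand as ring bonds on the right-hand side. The one group changed is the substituent on C9: a methyl group in the methyl member, a trifluoromethyl group in the trifluoromethyl member. On both sides of each reaction that group sits directly on C9, an atom whose bonds change.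

For both members the reaction energy is taken between the separate, relaxed molecules of the two sides, right-hand side less left-hand side; in the solvent model no structure is relaxed again: reactants and products stand as optimised in the gas phase; lower means further towards the negative; at 1.0 kcal/mol or less apart, two reaction energies are too close to call; the four reaction energies are electronic energies, computed at B3LYP-D3(BJ)/def2-SVP. In the gas phase the methyl member shows a reaction energy of -78.2 kcal/mol, the trifluoromethyl member one of -84.4 kcal/mol: the trifluoromethyl member is lower in reaction energy by 6.2 kcal/mol. In a conductor-like polarizable continuum model of acetonitrile, -75.1 kcal/mol is computed as the reaction energy of the methyl member, -83.1 kcal/mol as that of the trifluoromethyl member; the difference comes to 8.0 kcal/mol, and the lower value belongs to the trifluoromethyl member. The difference, the trifluoromethyl member's reaction energy less the methyl member's, is itself a reaction energy: that of a formal exchange, the trifluoromethyl member's reaction run forwards and the methyl member's run backwards. The methyl member's reaction energy shifts by +3.1 kcal/mol between the gas phase and the conductor-like model of acetonitrile; the trifluoromethyl member's shifts by +1.3 kcal/mol; the difference reads -6.2 kcal/mol in the gas phase and -8.0 kcal/mol in the conductor-like model of acetonitrile and so changes by 1.8 kcal/mol. For this class the count runs over 245 pairs, which draw on 172 reactions: a pair's difference changes by a median of 0.4 kcal/mol, against 2.1 kcal/mol for a reaction energy alone, both as sizes; in eight pairs out of ten the change is 0.9 kcal/mol or less; a lower member is named in the gas phase in 156 pairs; in the conductor-like model of acetonitrile that member stays lower in 139, gives way in none, and the call is too close in 17; this pair was itself counted for the class. In the case of one more pair from this class, the difference in the gas phase serves as the estimate in the conductor-like model of acetonitrile, to within 0.9 kcal/mol eight times out of ten; the lower member stays the lower in 139 of 156 pairs that can be ranked; one reaction energy alone shifts by 2.1 kcal/mol in the median, at least double the 0.4 kcal/mol of a difference; the counts compare one setting with the other and give no verdict on the continuum model. For this pair the rule is off by 1.8 kcal/mol, a miss outside the 0.9 kcal/mol that covers eight pairs in ten; the ranking is the same both times: the trifluoromethyl member lies lower in the gas phase and in the conductor-like model of acetonitrile.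

How often such an estimate holds was counted on some computed cases of the class; for further cases it may hold less often.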